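`C[C:9](O[CH:2]=[O:6])=[C:7](C)C`

Which bonds have to be made between C9, C2, C7 and O6, and which have to give up bond order? You start from the reaction as drawn: `C[C:9](O[CH:2]=[O:6])=[C:7](C)C>>C[C:9]12O[CH:2]1[O:6][C:7]2(C)C`. The steps classed with this one are steps that start from one molecule, taken from a public data set and computed anew; they share one pattern of bonds with it: a carbon-carbon bond forms, a carbon-oxygen bond forms, a carbon-carbon double bond becomes a single bond and a carbon-oxygen double bond becomes a single bond. The sorting looks at the changing bonds and at which of them share an atom, at nothing beyond in the molecule; the members hold up to 9 non-hydrogen atoms.

What do you have in front of you? The reactant is the formate ester of an enol, a single open-chain molecule. Its carbon-carbon double bond joins C9 to C7. C9 carries a methyl group and the ester oxygen, and C7 carries two methyl groups. The ester oxygen leads on to C2, which bears one hydrogen and is double-bonded to O6.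

What has to happen? Two bonds form, C9-C2 and C7-O6. C9-C7 drops to a single bond, and C2-O6 drops to a single bond. The ester oxygen links C9 and C2, and the new C9-C2 bond closes a three-membered ring through it. And the new C7-O6 bond? It closes a four-membered ring of C9, C2, O6 and C7, and the two rings of the product share C9-C2. C9 and C7 are now saturated ring carbons, and C2 bears its hydrogen, two oxygens and C9.

One level throughout, B3LYP-D3(BJ)/def2-SVP, gas phase, geometries and harmonic frequencies included; in this class one molecule passes through the saddle point; each barrier is taken from the minimum at the reactant end of the path. Zero-point energy is what a molecule's vibrations keep at absolute zero; a barrier takes in its change from starting point to saddle point. -2.3 kcal/mol: that is the correction of this step, whose barrier is 76.7 kcal/mol in electronic energy and 74.4 kcal/mol with zero-point energy. Among 107 steps of this class the correction runs from -2.5 kcal/mol to -1.0 kcal/mol in four cases of five, with -1.6 kcal/mol as its median; the step told here lies inside that range. An estimate for a further step of the class: its electronic barrier with 1.6 kcal/mol taken off, give or take 0.9 kcal/mol; at least four counted steps in five bear that out. For this step the median correction gives 75.1 kcal/mol, the computed barrier 74.4 kcal/mol: a gap of 0.7 kcal/mol, inside the margin.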